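Notes to self on this cycloaddition, structures first. The nitrile imine is `C[N-:8][N+:5]#[C:2]C(F)(F)F`: C2 carries a trifluoromethyl group, N8 carries a methyl group, and N5 sits between them, bonded to both. The alkene is `O=C(C(F)(F)F)[C:7]1=[CH:3]CCC1`, a five-membered ring with the double bond C7-C3 inside it. C7 carries the trifluoroacetyl group, C3 carries one hydrogen, and the rest of the ring is three methylene groups.

The two ends of the nitrile imine, C2 and N8, can meet the two alkene carbons in two ways. One way is `C[N-:8][N+:5]#[C:2]C(F)(F)F.O=C(C(F)(F)F)[C:7]1=[CH:3]CCC1>>C[N:8]1[N:5]=[C:2](C(F)(F)F)[C@@:7]2(C(=O)C(F)(F)F)CCC[C@@H:3]12`. Here C2-C7 forms and N8-C3 forms, and this is the trifluoroacetyl-bearing carbon at carbon path. The other way is `C[N-:8][N+:5]#[C:2]C(F)(F)F.O=C(C(F)(F)F)[C:7]1=[CH:3]CCC1>>C[N:8]1[N:5]=[C:2](C(F)(F)F)[C@@H:3]2CCC[C@:7]12C(=O)C(F)(F)F`. Here C2-C3 forms and N8-C7 forms, and this is the trifluoroacetyl-bearing carbon at nitrogen path. Each way makes two new bonds and closes a ring of five atoms: C2, N5, N8 and the two alkene carbons. In each product C7-C3 drops to a single bond, and the new ring shares that bond with the old ring, so the product is a fused pair of rings.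

The forecaster reasoned that the path forming C2-C7 would press two heavily substituted carbons against each other. It thought that the other path would send the trifluoromethyl-bearing end to the open methine carbon and the slim nitrogen end to C7. The forecaster argued that the carbon end of the nitrile imine would be the nucleophilic one. It reasoned that the trifluoroacetyl group would polarize the alkene and make C3 the electrophilic site. The forecaster expected that the path forming C2-C3 and N8-C7 would have the lower barrier. The forecaster judged that the trifluoromethyl group on C2 would damp the electronic preference, and it expected a clear but limited gap.

Unless something else is named, barriers are counted from the separated molecules and given in electronic energy, in the gas phase, at ωB97M-V/def2-TZVP//B3LYP-D3(BJ)/def2-SVP. Now the two barriers: the blind forecast that the trifluoroacetyl-bearing carbon at nitrogen path would have the lower barrier holds: the barrier in electronic energy above the separated molecules at ωB97M-V/def2-TZVP//B3LYP-D3(BJ)/def2-SVP in the gas phase on the trifluoroacetyl-bearing carbon at nitrogen path, -0.3 kcal/mol, is lower than that on the trifluoroacetyl-bearing carbon at carbon path, 2.1 kcal/mol. The blind forecast of 3.0 kcal/mol for the gap by which the trifluoroacetyl-bearing carbon at nitrogen path would lie below the other, both barriers taken in electronic energy above the separated molecules at ωB97M-V/def2-TZVP//B3LYP-D3(BJ)/def2-SVP in the gas phase, came out 0.6 kcal/mol too large, which counts as a hit.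

The trifluoroacetyl-bearing carbon at nitrogen path is favoured over the trifluoroacetyl-bearing carbon at carbon path, of the paths computed. In numbers, the barrier in electronic energy above the separated molecules at ωB97M-V/def2-TZVP//B3LYP-D3(BJ)/def2-SVP in the gas phase of the trifluoroacetyl-bearing carbon at carbon path lies 2.4 kcal/mol above that of the trifluoroacetyl-bearing carbon at nitrogen path.

What separates the two saddle points? The charges are IAO charges and the bond orders are of Wiberg's kind, in the IAO basis, at B3LYP-D3(BJ)/def2-SVP. The transition state is early in both paths. Along either path the computed order of C2-N5 and of N8-N5 goes down. Both transition states are s-trans: the oxygen of the trifluoroacetyl carbonyl lies on the side of its bond to C7 away from the double bond. Now the forming bonds and the two ends of the nitrile imine: the two paths are about the same in the mean share of their change in bond order that the two forming bonds have made, the charge on C2 and the charge on N8, all at the transition state.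

The contrast sits in the synchronicity: the synchronicity at the transition state of the trifluoroacetyl-bearing carbon at nitrogen path, 0.62, is smaller than that at the transition state of the trifluoroacetyl-bearing carbon at carbon path, 0.87. The alkene carbons come next: C3 with a charge of -0.10 e at the transition state of the trifluoroacetyl-bearing carbon at nitrogen path and C7 with a charge of -0.06 e. For the rival path the pair is C7 with a charge of -0.07 e at the transition state of the trifluoroacetyl-bearing carbon at carbon path and C3 with a charge of -0.09 e.

Then the two products, each formed from the same pair of molecules: the reaction energy in electronic energy between the separate, relaxed molecules of the two sides at ωB97M-V/def2-TZVP//B3LYP-D3(BJ)/def2-SVP in the gas phase on the trifluoroacetyl-bearing carbon at nitrogen path, -69.8 kcal/mol, and that on the trifluoroacetyl-bearing carbon at carbon path, -70.3 kcal/mol, are about the same.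

One last comparison to keep beside the barriers above: the barrier in electronic energy above the separated molecules at B3LYP-D3(BJ)/def2-SVP in the gas phase on the trifluoroacetyl-bearing carbon at carbon path, -4.3 kcal/mol, is higher than that on the trifluoroacetyl-bearing carbon at nitrogen path, -6.9 kcal/mol.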